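We begin with the two molecules on the board, the diene `CO[C:9]([CH:3]=[CH2:8])=[CH2:5]` and the imine `CC/[CH:4]=[N:7]/C`. On the diene, a methoxy group sits on the inner carbon C9. That same carbon is bonded to the methylene end C5 and to the other inner carbon C3, and C3 carries the second methylene end C8. On the imine, C4 bears an ethyl group and N7 bears a methyl group.

Each molecule brings two reacting ends, and that gives us a fork: which end of the diene meets which atom of the imine? In the para set, drawn as `CO[C:9]([CH:3]=[CH2:8])=[CH2:5].CC/[CH:4]=[N:7]/C>>CC[C@H:4]1[CH2:8][CH:3]=[C:9](OC)[CH2:5][N:7]1C`, C8-C4 forms and C5-N7 forms, and the ring closes to `CC[C@H]1CC=C(OC)CN1C`. In the meta set, drawn as `CO[C:9]([CH:3]=[CH2:8])=[CH2:5].CC/[CH:4]=[N:7]/C>>CC[C@H:4]1[CH2:5][C:9](OC)=[CH:3][CH2:8][N:7]1C`, C5-C4 forms and C8-N7 forms, and the ring closes to `CC[C@H:4]1[CH2:5][C:9](OC)=[CH:3][CH2:8][N:7]1C` on the endo meta path and to `CC[C@@H:4]1[CH2:5][C:9](OC)=[CH:3][CH2:8][N:7]1C` on the exo meta path. These products are mirror images, and each meta path gives both. In both sets C3-C9 rises to a double bond, and C3-C8, C5-C9 and C4-N7 each drop to a single bond. Each set also comes in two forms, named endo and exo, with the ethyl group as the reference for those names. At every transition state the reacting atoms form a ring of six atoms. So we have four paths to follow: endo para, exo para, endo meta and exo meta.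

What should we look for before we see any numbers? The forecaster reasoned that the methoxy group would concentrate nucleophilic character on C5 and leave C8 comparatively neutral. It reasoned that C4 would be the electrophilic end of the imine and that N7 would be its electron-rich end. The forecaster argued that C5 with C4 and C8 with N7 would be the best-matched pairing, and that the para set would lie higher. The forecaster reasoned that the endo form would bring the ethyl group over the diene framework. The forecaster expected that exo would lie a little lower than endo within each pair. The forecaster judged that the gap between the meta and para sets would be the larger effect.

The setting, unless another is named: electronic energy, ωB97M-V/def2-TZVP//B3LYP-D3(BJ)/def2-SVP, the gas phase, with a barrier measured from the separated molecules. The blind forecast that the barriers would rise in the order the exo meta path, the endo meta path, the exo para path and the endo para path holds: in rising order of the barrier in electronic energy above the separated molecules at ωB97M-V/def2-TZVP//B3LYP-D3(BJ)/def2-SVP in the gas phase: the exo meta path, 25.6 kcal/mol; the endo meta path, 27.8 kcal/mol; the exo para path, 29.7 kcal/mol; the endo para path, 32.6 kcal/mol.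

Now we walk up to each saddle point and write down its geometry. The optimised structure has 2.37 Å for C5-C4 and 1.94 Å for C8-N7 at the transition state of the exo meta path. Next to it we write 2.22 Å for C5-C4 and 2.12 Å for C8-N7 at the transition state of the endo meta path. The para pair adds 2.22 Å for C8-C4 and 2.03 Å for C5-N7 at the transition state of the exo para path. Its partner has 2.11 Å for C8-C4 and 2.10 Å for C5-N7 at the transition state of the endo para path.

Let us take the two meta paths as a pair, since they make the same bonds and differ only in their endo or exo approach. The exo meta path is favoured over the endo meta path, of the paths computed. In numbers, the barrier in electronic energy above the separated molecules at ωB97M-V/def2-TZVP//B3LYP-D3(BJ)/def2-SVP in the gas phase of the endo meta path lies 2.2 kcal/mol above that of the exo meta path. Across the fork, the barrier in electronic energy above the separated molecules at ωB97M-V/def2-TZVP//B3LYP-D3(BJ)/def2-SVP in the gas phase of the exo para path lies 4.1 kcal/mol above that of the exo meta path. The last comparison on the board is this one: the barrier in electronic energy above the separated molecules at ωB97M-V/def2-TZVP//B3LYP-D3(BJ)/def2-SVP in the gas phase of the endo para path lies 7.0 kcal/mol above that of the exo meta path.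

What can we say about the saddle points themselves? By bond order is meant the Wiberg bond order in the IAO basis, at B3LYP-D3(BJ)/def2-SVP. How far have the forming bonds come on each path? On average the two forming bonds stand at 40% of their change in bond order at the transition state of the exo meta path, and the transition state of the exo meta path is central. On average the two forming bonds stand at 38% of their change in bond order at the transition state of the endo meta path, and the transition state of the endo meta path is early. On average the two forming bonds stand at 41% of their change in bond order at the transition state of the exo para path, and the transition state of the exo para path is central. On average the two forming bonds stand at 43% of their change in bond order at the transition state of the endo para path, and the transition state of the endo para path is central.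

Next we ask how evenly the two new bonds share the work. For the meta pair we write a synchronicity of 0.79 at the transition state of the exo meta path and a synchronicity of 1.00 at the transition state of the endo meta path. For the para pair we write a synchronicity of 0.93 at the transition state of the exo para path and a synchronicity of 0.96 at the transition state of the endo para path. On the two endo paths we can be specific about the bonds: at the transition state of the endo meta path, C5-C4 and C8-N7 are about equally far along. Likewise, C8-C4 and C5-N7 are about equally far along at the transition state of the endo para path.

That leaves the far side of the board, where the four paths arrive at their rings. In rising order of the reaction energy in electronic energy between the separate, relaxed molecules of the two sides at ωB97M-V/def2-TZVP//B3LYP-D3(BJ)/def2-SVP in the gas phase: the endo meta path, -32.5 kcal/mol, and the exo meta path, -32.5 kcal/mol, and the endo para path, -32.0 kcal/mol, and the exo para path, -32.0 kcal/mol, about the same.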